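What sits on the reacting atoms before anything happens? The step as drawn is `[CH:1]#[N+:3][CH2-:9].COC(OC)[C:5]1=[CH:2]CCC1>>COC(OC)[C@:5]12CCC[C@H:2]1[CH:1]=[N:3][CH2:9]2`. On one side, C1 carries a single hydrogen and is triple-bonded to N3, which bears a positive formal charge. C9 is a methylene end with a negative formal charge. On the other side, C5 carries the dimethoxymethyl group and C2 carries one hydrogen. The double bond C2-C5 lies in a five-membered ring.

The step drawn here, read from left to right, is a 1,3-dipolar cycloaddition of a nitrile ylide to an alkene.

Two bonds form, C1-C2 and C9-C5, while C2-C5 drops to a single bond and C1-N3 drops to a double bond. The product is a bicycle of two fused five-membered rings.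

What should this cost? From the structures one would expect this dipole to add readily to a plain alkene. The forecaster reasoned that the quaternary carbon forming at C5 would push the barrier up. It thought the dimethoxymethyl group would give no electronic help. The forecaster argued that the ring should give back a small advantage. And what should the step yield? The forecaster reasoned that exchanging a carbon-carbon pi bond and the ylide's pi system for two sigma bonds should be downhill. It assumed that the fused frame would add no serious cost.

Any height needs its terms fixed first: unless something else is named, an energy here is an electronic energy at ωB97M-V/def2-TZVP on geometries from B3LYP-D3(BJ)/def2-SVP in the gas phase and a barrier is counted from the separated molecules. How high, then, is the saddle point? The calculation finds a barrier that comes to 10.6 kcal/mol above the separated molecules, in electronic energy at ωB97M-V/def2-TZVP//B3LYP-D3(BJ)/def2-SVP in the gas phase. On that height, the blind forecast of 11.0 kcal/mol for the barrier in electronic energy above the separated molecules at ωB97M-V/def2-TZVP//B3LYP-D3(BJ)/def2-SVP in the gas phase turned out 0.4 kcal/mol too high, which counts as a hit.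

Is bare electronic energy enough? Vibration has to be asked about next, and here the step has a barrier that comes to 12.3 kcal/mol above the separated molecules, in electronic energy with zero-point energy at ωB97M-V/def2-TZVP//B3LYP-D3(BJ)/def2-SVP in the gas phase. Next in line comes a barrier that comes to 11.5 kcal/mol above the separated molecules, in enthalpy at ωB97M-V/def2-TZVP//B3LYP-D3(BJ)/def2-SVP in the gas phase.

The free energy of activation is the free-energy difference between the saddle point and the starting state, and it is the quantity that enters a rate expression. The harmonic treatment yields a barrier that comes to 25.0 kcal/mol above the separated molecules, in free energy (harmonic, 1 atm) at ωB97M-V/def2-TZVP//B3LYP-D3(BJ)/def2-SVP in the gas phase. What of the low modes? Their separate treatment yields a barrier that comes to 25.1 kcal/mol above the separated molecules, in free energy (low modes after Grimme, 1 atm) at ωB97M-V/def2-TZVP//B3LYP-D3(BJ)/def2-SVP in the gas phase. And the standard state? The harmonic count now stands at a barrier that comes to 23.1 kcal/mol above the separated molecules, in free energy (harmonic, 1 M) at ωB97M-V/def2-TZVP//B3LYP-D3(BJ)/def2-SVP in the gas phase. With the low modes treated apart, the step has a barrier that comes to 23.2 kcal/mol above the separated molecules, in free energy (low modes after Grimme, 1 M) at ωB97M-V/def2-TZVP//B3LYP-D3(BJ)/def2-SVP in the gas phase.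

So far the zero has been the separated molecules. What happens if the count starts from the complex that they form? In the calculation the saddle point then stands at a barrier that comes to 15.2 kcal/mol above the complex of the two partners, in electronic energy at ωB97M-V/def2-TZVP//B3LYP-D3(BJ)/def2-SVP in the gas phase. The free energy from that same zero comes to a barrier that comes to 18.0 kcal/mol above the complex of the two partners, in free energy (low modes after Grimme, 1 M) at ωB97M-V/def2-TZVP//B3LYP-D3(BJ)/def2-SVP in the gas phase.

Where does the step lead? The path has a reaction energy of -72.4 kcal/mol between the minima at the two ends of the path, in electronic energy at ωB97M-V/def2-TZVP//B3LYP-D3(BJ)/def2-SVP in the gas phase. The step has a reaction energy of -76.9 kcal/mol between the separate, relaxed molecules of the two sides, in electronic energy at ωB97M-V/def2-TZVP//B3LYP-D3(BJ)/def2-SVP in the gas phase. The blind forecast of -58.0 kcal/mol for the reaction energy in electronic energy between the separate, relaxed molecules of the two sides at ωB97M-V/def2-TZVP//B3LYP-D3(BJ)/def2-SVP in the gas phase turned out 18.9 kcal/mol too high.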